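`C[C:9](C)(C)[C:6](=[O:4])[C:1](=O)NN`

A tert-butyl group and a hydrazide carbonyl flank the ketone carbon C6 in the step `C[C:9](C)(C)[C:6](=[O:4])[C:1](=O)NN>>[O+:4]#[C-:6].C[C:9](C)(C)[C:1](=O)NN`. A carbon-carbon bond forms, two carbon-carbon bonds break and a carbon-oxygen double bond becomes a triple bond: this pattern the step shares with the other members of its class, steps that start from one molecule, all from two public data sets, all recomputed at one level. Of a structure only the changing bonds, and which of them have an atom in common, decide on membership; 10 non-hydrogen atoms is the largest member's size. The reactant is a keto hydrazide: two adjacent carbonyl carbons, C6 and C1, form a short chain, capped at one end by the tert-butyl group and at the other by two linked nitrogen atoms. C9 is the quaternary carbon of the tert-butyl group, and it carries three methyl groups in addition to its bond to C6. C6 bears O4 through a double bond and carries no hydrogen. C1 is the carbonyl carbon of the hydrazide: it bears an unlabelled oxygen through a double bond, and its single bond to nitrogen leads on to a terminal amino nitrogen. One reactant molecule gives two product molecules. Both carbon-carbon bonds of C6 are lost in this step: C9-C6 breaks and C6-C1 breaks. C6 and O4 make up one product, carbon monoxide, drawn with a triple bond, a negative formal charge on C6 and a positive formal charge on O4. The new bond is C9-C1: in the other product, a hydrazide, C1 bears the tert-butyl group through C9 in the place of C6. At the saddle point, C9, C6 and C1 form a ring of three atoms, and O4 lies outside it. Measured from the minimum at the reactant end of the path, the two barriers share one level, B3LYP-D3(BJ)/def2-SVP, which also gave geometries and harmonic frequencies; the gas counts as ideal, 1 atm, 298.15 K; in this class one molecule passes through the saddle point. The Gibbs free energy of activation is the electronic barrier plus the changes in zero-point energy and thermal enthalpy, plus the entropy term, which is minus the temperature times the change in entropy. In electronic energy the barrier is 77.2 kcal/mol, in free energy 73.8 kcal/mol: this step's correction comes to -3.4 kcal/mol. A lone molecule gives up neither its translation nor much of its rotation on the way up, so the entropy term stays small: -0.4 kcal/mol. 36 steps of the class are counted: their median correction is -3.1 kcal/mol, and four of five run from -4.4 kcal/mol to -2.2 kcal/mol; this step's correction lies inside that range. With 3.1 kcal/mol taken off, the electronic barrier met the barrier in free energy within 1.3 kcal/mol in at least four of five counted steps; the same serves for a further step of the class. On this step the rule predicts 74.1 kcal/mol, the calculation finds 73.8 kcal/mol, 0.3 kcal/mol away, inside the margin.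

How often such an estimate holds was counted on some computed cases of the class; for further cases it may hold less often.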